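What can be read off the drawing before any number is asked for? The reactant `CNC(=O)/[CH:3]=[CH:4]/[O:9][CH2:8]/[CH:2]=[CH:5]\C` is one chain. C3 carries the N-methyl amide group and is doubly bonded to C4. C4 is joined to the ether oxygen O9, and O9 to the methylene carbon C8. C8 is bonded to C2, and C2 is doubly bonded to C5, which bears a methyl group in a cis alkene. The product is `CNC(=O)[C@H:3]([C@H:5](C)[CH:2]=[CH2:8])[CH:4]=[O:9]`. Comparing the two drawings, C3-C5 forms and O9-C8 breaks. C4-O9 rises to a double bond, the aldehyde of the product, and C8-C2 rises to a double bond, a vinyl group with a methylene end. C3-C4 drops to a single bond, and C2-C5 drops to a single bond. At the transition state the reacting atoms form a ring of six atoms, a chair, with the amide carbonyl group s-cis to the reacting C3-C4 double bond.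

What would one expect from these structures alone? The forecaster reasoned that the amide on C3 should stabilise negative character growing at the enol end, so that the carbon-oxygen cleavage should run ahead of the carbon-carbon closure. It reasoned that this polarisation should bring the barrier down relative to an unsubstituted allyl vinyl ether. Against that, the forecaster argued that the methyl on C5 would resist the new bond and that the cis alkene would force it into an axial-like place in the chair, at some cost. The forecaster pictured a pericyclic shift that should pass through a single transition state with no intermediate. The forecaster judged the energy release from making a carbonyl group to be moderate, so that the transition state should lie midway.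

To test any of this, conventions have to be fixed. For the energies, what follows is electronic energy at B3LYP-D3(BJ)/def2-SVP in the gas phase wherever nothing else is named, with each barrier counted from the minimum at the reactant end of the path. For the bonds, bond orders are Wiberg bond orders in the IAO basis.

Where do the two sigma bonds stand on the reactant side of the stretch? Looking at the ether bond and at the gap between the two carbon ends, the calculation finds that at 26% of the stretch of the path in which the bonds change the electronic energy at B3LYP-D3(BJ)/def2-SVP in the gas phase is 23.4 kcal/mol above the minimum at the reactant end of the path, with C3-C5 at 2.58 Å (bond order 0.13), O9-C8 at 1.83 Å (0.56).

Where is the top? In the computed path the transition state lies at 40% of the stretch of the path in which the bonds change. On its position, the blind forecast that the transition state would be central holds: judged by how far the bond changes have come, the transition state is central.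

How high is it? The optimised saddle point corresponds to a barrier in electronic energy above the minimum at the reactant end of the path at B3LYP-D3(BJ)/def2-SVP in the gas phase that comes to 25.3 kcal/mol. A second level on the same geometry yields a barrier in electronic energy above the minimum at the reactant end of the path at ωB97M-V/def2-TZVP//B3LYP-D3(BJ)/def2-SVP in the gas phase that comes to 31.5 kcal/mol. As to the height, the blind forecast of 27.0 kcal/mol for the barrier in electronic energy above the minimum at the reactant end of the path at B3LYP-D3(BJ)/def2-SVP in the gas phase came out 1.7 kcal/mol too high, which counts as a hit.

Which bond is further on at that top? There O9-C8 is further along than C3-C5 at the transition state. Concerning the sequence along the whole path, the blind forecast that O9-C8 would change before C3-C5 along the path holds: along the path O9-C8 changes before C3-C5.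

What remains to be looked at is the product end, where the new carbon-carbon contact and the departed oxygen are the things to inspect: at 98% of the stretch of the path in which the bonds change the electronic energy at B3LYP-D3(BJ)/def2-SVP in the gas phase is 1.3 kcal/mol above the minimum at the reactant end of the path, with C3-C5 at 1.70 Å (bond order 0.85), O9-C8 at 2.51 Å (0.03).

Is there any stop on the way? The blind forecast that the path would run in one stage holds: the path runs in one stage.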